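Question: for the addition of `N#C[C:4]#[N+:2][O-:8]` to `O=C1C=CC(=O)[C:7](Cl)=[CH:5]1`, how does the computed barrier differ among the levels applied to it?

The bonds change in a ring of five atoms at the saddle point: C4, N2 and O8 from the first molecule, C5 and C7 from the second. The labelled equation is `N#C[C:4]#[N+:2][O-:8].O=C1C=CC(=O)[CH:5]=[C:7]1Cl>>N#C[C:4]1=[N:2][O:8][C@@:7]2(Cl)C(=O)C=CC(=O)[C@@H:5]12`. In `N#C[C:4]#[N+:2][O-:8]` the carbon C4 carries a cyano group and is triply bonded to N2, which bears a formal positive charge; O8 bears the negative one. In `O=C1C=CC(=O)[CH:5]=[C:7]1Cl` the atoms C5 and C7 are the two ends of a ring double bond, C7 bearing the chlorine and C5 a hydrogen, each next to a carbonyl group. Two bonds form: C4-C5 is a new bond, and O8-C7 is a new bond. C4-N2 drops to a double bond, and C5-C7 drops to a single bond. The product `N#C[C:4]1=[N:2][O:8][C@@:7]2(Cl)C(=O)C=CC(=O)[C@@H:5]12` holds both rings joined along C5-C7, and both formal charges are gone.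

The saddle point and the minima on both sides were optimised at B3LYP-D3(BJ)/def2-SVP in the gas phase; each of the other levels is a single point on those structures. What does each change of level do to the barrier, and what heights result?

Before any energy, the convention: barriers are counted from the separated molecules; unless something else is named they are given in electronic energy, in the gas phase, at B3LYP-D3(BJ)/def2-SVP.

The shifts come before the heights, and the geometry's own level is the starting point of each. With the other basis set and the dispersion term left off, going from B3LYP-D3(BJ)/def2-SVP to B3LYP/6-31G(d)//B3LYP-D3(BJ)/def2-SVP, in electronic energy in the gas phase, raises the barrier, counted from the separated molecules, by 6.7 kcal/mol. For the next level, going from B3LYP-D3(BJ)/def2-SVP to M06-2X/6-31G(d)//B3LYP-D3(BJ)/def2-SVP, in electronic energy in the gas phase, raises the barrier, counted from the separated molecules, by 3.5 kcal/mol. With the triple-zeta basis set, going from B3LYP-D3(BJ)/def2-SVP to M06-2X/def2-TZVP//B3LYP-D3(BJ)/def2-SVP, in electronic energy in the gas phase, raises the barrier, counted from the separated molecules, by 7.5 kcal/mol. For the remaining level, going from B3LYP-D3(BJ)/def2-SVP to PBE0-D3(BJ)/def2-SVP//B3LYP-D3(BJ)/def2-SVP, in electronic energy in the gas phase, moves the barrier, counted from the separated molecules, by 0.0 kcal/mol, which counts as about the same.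

Now the heights themselves, in the same order. The geometry's own level has a barrier of 9.9 kcal/mol in electronic energy above the separated molecules at B3LYP-D3(BJ)/def2-SVP in the gas phase. Next stands a barrier of 16.6 kcal/mol in electronic energy above the separated molecules at B3LYP/6-31G(d)//B3LYP-D3(BJ)/def2-SVP in the gas phase. The third entry is a barrier of 13.4 kcal/mol in electronic energy above the separated molecules at M06-2X/6-31G(d)//B3LYP-D3(BJ)/def2-SVP in the gas phase. The single point after that yields a barrier of 17.4 kcal/mol in electronic energy above the separated molecules at M06-2X/def2-TZVP//B3LYP-D3(BJ)/def2-SVP in the gas phase. The series closes with a barrier of 9.9 kcal/mol in electronic energy above the separated molecules at PBE0-D3(BJ)/def2-SVP//B3LYP-D3(BJ)/def2-SVP in the gas phase.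

How much energy separates the two sides of the equation? The optimisation level returns a -30.5 kcal/mol reaction energy in electronic energy between the separate, relaxed molecules of the two sides at B3LYP-D3(BJ)/def2-SVP in the gas phase. Then comes a -26.7 kcal/mol reaction energy in electronic energy between the separate, relaxed molecules of the two sides at B3LYP/6-31G(d)//B3LYP-D3(BJ)/def2-SVP in the gas phase. The calculation finds a -42.6 kcal/mol reaction energy in electronic energy between the separate, relaxed molecules of the two sides at M06-2X/6-31G(d)//B3LYP-D3(BJ)/def2-SVP in the gas phase. Beside it stands a -35.8 kcal/mol reaction energy in electronic energy between the separate, relaxed molecules of the two sides at M06-2X/def2-TZVP//B3LYP-D3(BJ)/def2-SVP in the gas phase. The final entry is a -37.1 kcal/mol reaction energy in electronic energy between the separate, relaxed molecules of the two sides at PBE0-D3(BJ)/def2-SVP//B3LYP-D3(BJ)/def2-SVP in the gas phase.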